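Groups on the reacting atoms, straight from the drawing: `c1([C@H]2[N:2](C)[C@H](c3ccccc3)C/C(=N\O)[C@@H]2CC)ccccc1.[Br:4][CH2:5]c1ccc(F)cc1>>CC[C@H]1/C(=N/O)C[C@@H](c2ccccc2)[N@@+:2](C)([CH2:5]c2ccc(F)cc2)[C@@H]1c1ccccc1.[Br-:4]`. In the substrate, N2 carries a methyl group, and both ring carbons next to it bear a phenyl group. In the fluorobenzyl bromide, C5 is a methylene carbon between Br4 and a benzene ring with fluorine para to it. N2-C5 forms and C5-Br4 breaks. The step is a substitution of halide by a tertiary amine.

Now the forecaster's reading, kept apart for my own reference. The forecaster pictured N2 attacking C5 from the back side. It reasoned that two neutral partners making separated charges would pay heavily for it. The forecaster concluded that C5-Br4 should be strongly stretched at the transition state. The forecaster thought the ring on C5 should help, and bromide should be a good leaving group. Both factors should lower the barrier and loosen the transition state. The forecaster judged the lone pair on N2 heavily shielded by the groups around it. A fourth substituent on N2 would be forced against the phenyl groups and the methyl group. That penalty should raise the barrier and keep the forming bond relatively long.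

On to the calculated geometry. The saddle point has lengths of 2.03 Å for N2-C5 and 2.59 Å for C5-Br4 at the saddle point. For scale, the two outer pictures have C5-Br4 of length 1.96 Å at the reactant end and an N2-C5 distance of 1.53 Å in the path's last minimum. On the forming bond, the blind guess of 2.13 Å for N2-C5 at the transition state is 0.10 Å longer than the calculated value. The guess of 2.55 Å for C5-Br4 is 0.04 Å shorter than the calculated value.

How far have the two bonds changed at the transition state? GFN2-xTB supplied both the charges and the Wiberg bond orders. The computation yields an N2-C5 bond order of 0.34 at the saddle point beside a C5-Br4 bond order of 0.45. The attack at C5 comes with an angle N2-C5-Br4 of 155° in the transition structure.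

Which partner gives electrons? The substrate has given up charge at the transition state, and the fluorobenzyl bromide has taken up charge at the transition state.

Now the height of the step. Energies and structures were computed with a neural network potential, OrbMol v2. Barriers count from the partners' complex, in gas-phase electronic energy, unless said otherwise. For this step the calculation finds a 32.3 kcal/mol barrier. The blind guess of 23.0 kcal/mol for the barrier lies 9.3 kcal/mol under the calculated value. One starting conformer underlies the barrier. The potential approximates ωB97M-V in def2-TZVPD.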